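`Br/[CH:1]=[CH:9]/[CH:6]=[CH2:3].O=C[C:8](Br)=[CH2:5]>>O=C[C@:8]1(Br)[CH2:3][CH:6]=[CH:9][C@H:1](Br)[CH2:5]1`

`C/[CH:1]=[CH:9]/[CH:6]=[CH2:3].O=C[C:8](Br)=[CH2:5]>>C[C@H:1]1[CH:9]=[CH:6][CH2:3][C@@:8](Br)(C=O)[CH2:5]1`

Read from left to right, both reactions drawn here are of one class: each is a Diels-Alder reaction.

The two structures differ at a single place: the group on C1 of the diene is a bromine atom in the bromo member and a methyl group in the methyl member. In each member the diene is an open chain of four carbons, running C1, C9, C6, C3, with the double bonds C9-C1 and C3-C6 joined by the single bond C6-C9; C3 is a methylene end. Its partner is a substituted propenal, the same molecule in both reactions: its double bond C8-C5 joins C8, which bears a bromine atom and the formyl group, to the methylene end C5. In both members C3-C8 forms and C1-C5 forms. C9-C1 drops to a single bond, C3-C6 drops to a single bond and C8-C5 drops to a single bond, while C6-C9 rises to a double bond. As drawn, no pair of bonded atoms comes apart. The changed group stands directly on C1, an atom that gains a bond. Each product is a cyclohexene, a ring of six carbons in the order C1, C9, C6, C3, C8, C5, with bromine and formyl on C8 and the varied group on C1.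

Electronic energy and the gas phase apply to every barrier here; the zero of both barriers is the separated molecules; no lower barrier is named where the two lie within 1.0 kcal/mol; both levels use one set of geometries, optimised at B3LYP-D3(BJ)/def2-SVP.

At M06-2X/def2-TZVP the calculation gives 16.2 kcal/mol for the bromo member and 15.0 kcal/mol for the methyl member; between the two lies a gap of 1.2 kcal/mol, the methyl member being the lower.

The bromo member comes to a barrier of 16.7 kcal/mol at ωB97M-V/def2-TZVP, the methyl member to one of 15.8 kcal/mol: 0.9 kcal/mol apart, and so too close to call.

The barriers move by +0.5 kcal/mol for the bromo member and by +0.8 kcal/mol for the methyl member between M06-2X/def2-TZVP and ωB97M-V/def2-TZVP; the gap, the methyl member's barrier less the bromo member's, goes from -1.2 kcal/mol to -0.9 kcal/mol: a move of 0.3 kcal/mol.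

Taking the counted pairs of the class together, 3,577 pairs of 3,821 reactions, the same change of level moves a barrier by 0.8 kcal/mol in the median and a pair's gap by 0.2 kcal/mol, sizes without sign; eight of ten gaps move by 0.3 kcal/mol or less; counted over the 1,957 pairs whose gap is called at M06-2X/def2-TZVP: the same order at ωB97M-V/def2-TZVP in 1,832, the other order in none, too close to call in 125; this pair is among those counted.

Where a further pair of the class comes in, the gap at ωB97M-V/def2-TZVP is estimated as the gap at M06-2X/def2-TZVP, plus or minus 0.3 kcal/mol in eight cases of ten; against a gap's 0.2 kcal/mol, a barrier's own median move is 0.8 kcal/mol: twice as much or more; how true either level is lies outside these numbers.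

The gap of this pair moves by 0.3 kcal/mol, which lies within the 0.3 kcal/mol that covers eight cases of ten; and the order that is called at M06-2X/def2-TZVP cannot be called at ωB97M-V/def2-TZVP.

How often such an estimate holds was counted on some computed cases of the class; for further cases it may hold less often.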